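`c1ccc([C:7]#[N+:9][S-:3])cc1.CCOC(=O)C[C:8]#[CH:5]>>CCOC(=O)C[c:8]1[c:7](-c2ccccc2)[n:9][s:3][cH:5]1`

`c1ccc([C:7]#[N+:9][S-:3])cc1.COC(=O)CC[C:8]#[CH:5]>>COC(=O)CC[c:8]1[c:7](-c2ccccc2)[n:9][s:3][cH:5]1`

As drawn, from left to right, either reaction is a 1,3-dipolar cycloaddition of a nitrile sulfide to an alkyne.

One group separates the two reactions: the methylene carbon bonded to the alkyne carbon C8 bears an ethoxycarbonyl group in the ethoxycarbonyl member and a (methoxycarbonyl)methyl group in the (methoxycarbonyl)methyl member. That methylene carbon stands between the changed group and C8, so the group sits on no reacting atom but on a neighbour of one. The alkyne of the ethoxycarbonyl member is an ethyl ester with one methylene carbon between the carbonyl carbon and the triple bond; the alkyne of the (methoxycarbonyl)methyl member is a methyl ester with two. Both alkynes are terminal, with a hydrogen on C5. The other partner is the same molecule in both members: a nitrile sulfide in which C7 bears a phenyl group and is triply bonded to the nitrogen N9, which carries a formal positive charge, while the terminal sulfur S3 carries a formal negative charge. In both members two bonds form, C7-C8 and S3-C5, and no bond breaks as drawn. C7-N9, the triple bond of the nitrile sulfide, and C8-C5, the triple bond of the alkyne, each become bonds of the new ring. Each product is an isothiazole, a five-membered ring of sulfur, nitrogen and three carbons. In it the phenyl group stands on C7, the ester side chain on C8 and the hydrogen on C5.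

All barriers here come from one level, B3LYP-D3(BJ)/def2-SVP, in the gas phase; a barrier means, for both members, the height above the separated molecules; both kinds of energy rest on the geometries computed at B3LYP-D3(BJ)/def2-SVP, and the harmonic frequencies are computed there too; no lower barrier is named where the two lie within 1.0 kcal/mol; the zero-point-corrected energy is the electronic energy plus the zero-point energy of the harmonic vibrations.

In electronic energy one finds a barrier of 6.0 kcal/mol for the ethoxycarbonyl member and of 7.3 kcal/mol for the (methoxycarbonyl)methyl member: the two lie 1.3 kcal/mol apart, and the ethoxycarbonyl member has the lower barrier.

In the zero-point-corrected energy the calculation gives 6.8 kcal/mol for the ethoxycarbonyl member and 8.1 kcal/mol for the (methoxycarbonyl)methyl member: the ethoxycarbonyl member has the lower barrier, by 1.3 kcal/mol.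

The change from electronic energy to the zero-point-corrected energy moves the ethoxycarbonyl member's barrier by +0.8 kcal/mol and the (methoxycarbonyl)methyl member's by +0.8 kcal/mol: taken as the (methoxycarbonyl)methyl member's barrier less the ethoxycarbonyl member's, the gap is +1.3 kcal/mol before the change and after, the same to the tenth.

Across 343 counted pairs of 273 reactions in this class, barriers move by 0.5 kcal/mol in the median, gaps by 0.1 kcal/mol, each taken without its sign; in eight of ten pairs the gap moves by 0.3 kcal/mol at most; of the 116 pairs whose gap is called in electronic energy, the order in the zero-point-corrected energy is the same in 112, the reverse in none and too close to call in 4; the count takes in this pair too.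

For a further pair of this class, take the gap in electronic energy as the estimate of the gap in the zero-point-corrected energy, usually to within 0.3 kcal/mol; against a gap's 0.1 kcal/mol, a barrier's own median move is 0.5 kcal/mol: twice as much or more; what is counted is what the change of the kind of energy does to a pair's gap, not the error of the harmonic treatment.

For this pair the gap's move is 0.0 kcal/mol: within the 0.3 kcal/mol that covers eight cases of ten; the order of the two holds, with the ethoxycarbonyl member the lower in electronic energy as in the zero-point-corrected energy.

How often such an estimate holds was counted on some computed cases of the class; for further cases it may hold less often.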